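In `N[C:6](O)=[O:9].O=[C:1]=[N:8]O>>N[C:6]1(O)[O:9][C:1](=O)[N:8]1O`, the reacting carbon C6 of carbamic acid carries an amino group and a hydroxyl group and holds O9 by a double bond. Its partner is an isocyanate with a hydroxyl group on N8; C1 stands between N8 and a second oxygen, double-bonded to each. This step is classed by the bonds that change in it: a carbon-nitrogen bond forms, a carbon-oxygen bond forms, a carbon-nitrogen double bond becomes a single bond and a carbon-oxygen double bond becomes a single bond; the other members are steps that start from two molecules, taken from a public data set and computed anew, that share this pattern. For the class it counts which bonds change and which of them share an atom, nothing else in the molecules; no member has more than 9 non-hydrogen atoms.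

Which atoms of the two molecules join? The nitrogen of the isocyanate meets the carbon of the carbamic acid, and C6-N8 forms. The double-bonded oxygen of the carbamic acid meets the isocyanate carbon, and O9-C1 forms.

What becomes of the double bonds between the reacting atoms? C6-O9 drops to a single bond, and N8-C1 drops to a single bond.

What is new in the product? A four-membered ring of C6, O9, C1 and N8 closes. C6 now bears four single bonds: to the amino group, the hydroxyl group, O9 and N8. C1 is a ring carbonyl carbon between O9 and N8, and N8 is a ring nitrogen bearing a hydroxyl group.

Both barriers are electronic energies in the gas phase, counted from the separated molecules, on geometries from B3LYP-D3(BJ)/def2-SVP. This step's barrier is 20.0 kcal/mol at M06-2X/def2-TZVP and 19.0 kcal/mol at ωB97M-V/def2-TZVP: it moves by -1.0 kcal/mol. The 88 steps of its class computed alike show -1.5 kcal/mol in the median for that change, eight of ten between -2.3 kcal/mol and -0.9 kcal/mol: this step lies inside that span. The barrier at ωB97M-V/def2-TZVP of a next step computed alike is estimated by its barrier at M06-2X/def2-TZVP with the class's median added, give or take 0.8 kcal/mol: of the steps counted, eight of ten or more bear that out. With nothing added this step's barriers at M06-2X/def2-TZVP and at ωB97M-V/def2-TZVP lie 1.0 kcal/mol apart; with the median added the sum reads 18.5 kcal/mol and misses by 0.5 kcal/mol: within the allowance. This step is itself among the 88 steps counted.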